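The forecaster had only the drawn structures, the list of bonds that change, and the method to be used. It saw no energy, no length and no geometry from the calculation. The starting material is `C[c:6]1[cH:7][c:5](N)[nH][c:1]1C`, a five-membered ring of four carbons and one nitrogen, with an amino group on C5 and methyl groups on C1 and C6. The product is `CC1=CC2(N)NC12C`. With labels on the reacting atoms the step reads `C[c:6]1[cH:7][c:5](N)[nH][c:1]1C>>C[C:6]1=[CH:7][C:5]2(N)N[C:1]12C`.

What can be read off the drawings is plain enough. C5 and C1 are the two carbons next to the ring nitrogen. C5-C1 forms across the ring, so a three-membered ring with the nitrogen and a four-membered ring with C6 and C7 now share that new bond. No bond of the drawing is broken.

The forecaster reasoned that the flat ring would give up its special stabilization as it closes across. It thought that two fused small rings would have to be paid for at once. The amino group was expected to be cut off from any useful conjugation in the product, and the forecaster judged that the methyl groups would give no real help. The forecaster held that the ring nitrogen would also have to give up the delocalization of its lone pair. On the energy, it concluded that the step should be strongly uphill and that the barrier should be very high. The forecaster inferred that the transition state would look like the product. It pictured a C5-C1 distance that would lie about midway between the nonbonded separation in the reactant and the final single bond.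

Now to the calculated path. According to the calculation, the path runs in one stage. The calculation places C5-C1 at 1.88 Å at the transition state, against C5-C1 at 1.49 Å at the product end of the path. A word on definitions is needed here: the bond orders are of Wiberg's kind, in the IAO basis and the charges are IAO charges, at B3LYP-D3(BJ)/def2-SVP. The calculation gives a bond order of 0.41 for C5-C1 at the transition state, and C5-C1 has covered 38% of the way to its product bond order. Around the carbon side of the ring it gives a bond order of 0.97 for C5-C7, a bond order of 1.62 for C6-C7 and a bond order of 1.15 for C1-C6. The charges on the two joining carbons are worth a look as well. The calculation finds C5 with a charge of 0.15 e at the reactant end of the path and C1 with a charge of 0.04 e. At the saddle point it finds C5 with a charge of 0.33 e at the transition state and C1 with a charge of -0.09 e.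

How high is the climb? For the energies, what follows is electronic energy at ωB97M-V/def2-TZVP on geometries from B3LYP-D3(BJ)/def2-SVP in the gas phase wherever nothing else is named, with each barrier counted from the minimum at the reactant end of the path. The calculation gives a barrier of 91.4 kcal/mol in electronic energy above the minimum at the reactant end of the path at ωB97M-V/def2-TZVP//B3LYP-D3(BJ)/def2-SVP in the gas phase. For the whole step it gives a reaction energy of 70.9 kcal/mol in electronic energy between the minima at the two ends of the path at ωB97M-V/def2-TZVP//B3LYP-D3(BJ)/def2-SVP in the gas phase.

That leaves the three guesses, one at a time. On the height of the climb, the blind forecast of 62.0 kcal/mol for the barrier in electronic energy above the minimum at the reactant end of the path at ωB97M-V/def2-TZVP//B3LYP-D3(BJ)/def2-SVP in the gas phase came out 29.4 kcal/mol too low. On the new bond, the blind forecast of 2.05 Å for C5-C1 at the transition state came out 0.17 Å too long. On the position along the path, the blind forecast that the transition state would be late does not hold: the transition state is early.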